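At the reactant end of the path, before any bond has started to change, two molecules stand apart. The step as drawn is `CO[B:4](OC)[CH2:7][CH:5]=[CH2:6].C[CH:9]=[O:3]>>CO[B:4](OC)[O:3][C@H:9](C)[CH2:6][CH:5]=[CH2:7]`. As drawn, from left to right, this step is an allylboration of an aldehyde.

What is the boron compound? It is dimethyl allylboronate, `CO[B:4](OC)[CH2:7][CH:5]=[CH2:6]`. Boron, B4, carries three substituents: two methoxy groups, each bound through its oxygen, and an allyl chain, bound through C7. That chain runs from the methylene carbon C7 to C5, which carries one hydrogen, and on to the terminal methylene carbon C6. C5 and C6 share the double bond of the chain, and a single bond joins C7 to C5.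

And the other molecule? It is acetaldehyde, `C[CH:9]=[O:3]`. Its carbonyl carbon C9 carries a methyl group and one hydrogen, and a double bond joins it to O3.

Which bonds are made and lost? Two bonds form and one breaks. C6-C9 forms between the terminal alkene carbon and the carbonyl carbon. B4-O3 forms between boron and the carbonyl oxygen. C7-B4 breaks, and the allyl chain leaves boron at that carbon.

What happens to the remaining bonds of the reacting atoms? C5-C7 rises to a double bond. C6-C5 drops to a single bond. O3-C9 drops to a single bond. The chain is now attached through C6, the carbon at its other end, and C7 is now the terminal methylene carbon.

What does the product look like? It is `CO[B:4](OC)[O:3][C@H:9](C)[CH2:6][CH:5]=[CH2:7]`, a borate ester. B4 carries its two methoxy groups and now O3 as a third oxygen. C9 carries O3, the methyl group, one hydrogen and C6, four different groups, and the product is drawn with one configuration at that carbon. From C6 the chain runs through C5 to C7.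

Which groups stay as they are? The two methoxy groups sit on B4 at both ends of the step, and the methyl group sits on C9 at both ends.

How do the reacting atoms stand to one another on the way? In the calculation, at the saddle point, B4, O3, C9, C6, C5 and C7 form a ring of six atoms, a chair.

A bond's progress is the share made of its change in Wiberg bond order from end to end of the path; the energies, electronic, in the gas phase, at B3LYP-D3(BJ)/def2-SVP, count from the complex of the two partners. 8.9 kcal/mol is the barrier, -36.7 kcal/mol the reaction energy. The saddle point in numbers: C6-C9 2.29 Å (bond order 0.29), B4-O3 1.59 Å (bond order 0.65) and C7-B4 1.72 Å (bond order 0.70). At the saddle point the three forming and breaking bonds have come 37% of their way on the mean; its class, 67 steps computed alike, has a median of 38%, with eight of ten from 29% to 45%: this step lies inside that span. Halved at the median of their reaction energies, -36.4 kcal/mol, these steps show a median of 34% at the saddle points of the more downhill half and of 43% in the other half: in this class the bonds have come less far at the saddle points of the more downhill steps; this step is of the more downhill half. Beside two other classes computed alike, from the most downhill on, each with its median reaction energy and the median of how far the bonds have come at its saddle points: this step's class, 67 steps: -36.4 kcal/mol, 38%; a 1,3-dipolar cycloaddition of a diazo compound to an alkene, 657 steps: -23.3 kcal/mol, 34%; a Nazarov cyclisation, 34 steps: -2.8 kcal/mol, 45%. At the more reliable ωB97M-V/def2-TZVP the median reaction energy for the 1,3-dipolar cycloaddition of a diazo compound to an alkene would be about -31 kcal/mol in place of -23.3 kcal/mol.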